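I start with the drawing: `Br[C:9]([CH:5]=[CH2:6])=[CH2:4].C/[N:7]=[CH:1]/c1cccc(F)c1>>C[N:7]1[CH2:6][CH:5]=[C:9](Br)[CH2:4][C@@H:1]1c1cccc(F)c1`

On the left I see C9 carrying the bromine. C9 is bonded to C4 and to C5, so the bromine stands right next to the methylene end C4. C5 carries one hydrogen, and C6 is the second methylene end. In the other molecule, a double bond joins C1 and N7. N7 carries a methyl group. C1 carries one hydrogen and a phenyl ring with a fluorine in the meta position.

Now I read the right side. C4-C1 is a new bond. C6-N7 is a new bond. So two bonds form and a ring closes. I count that ring as drawn: N7, C6, C5, C9, C4, C1, six atoms. C9-C5 rises to a double bond. C4-C9 drops to a single bond. C5-C6 drops to a single bond, and so does C1-N7. The bromine stays on C9.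

The step drawn here, read from left to right, is a hetero-Diels-Alder reaction of a diene with a heterodienophile.

I turn to the saddle point. The reacting atoms form a ring of six atoms there, and its shape is exo. The saddle point and the minima on both sides were optimised at B3LYP-D3(BJ)/def2-SVP. Every other level in this account is a single point on those geometries.

That leaves my questions. What does each other level do to the barrier? How high is the barrier at each level? Here the level is B3LYP-D3(BJ)/def2-SVP in the gas phase, energies are told in electronic energy and a barrier is measured from the separated molecules, save where something else is named.

I take the level with the same basis set. From B3LYP-D3(BJ)/def2-SVP to B3LYP/def2-SVP//B3LYP-D3(BJ)/def2-SVP the barrier, counted from the separated molecules, rises by 10.7 kcal/mol; both barriers are in electronic energy in the gas phase. Next I take the level with the other functional and the other basis set. From B3LYP-D3(BJ)/def2-SVP to PBE0-D3(BJ)/def2-TZVP//B3LYP-D3(BJ)/def2-SVP the barrier, counted from the separated molecules, moves by 0.8 kcal/mol: the two values count as about the same; both barriers are in electronic energy in the gas phase.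

Now I want the barriers themselves, starting from the geometry's own level and keeping my order. On the geometries optimised at B3LYP-D3(BJ)/def2-SVP, the saddle point's and those of the minima on both sides, the barrier in electronic energy above the separated molecules in the gas phase comes to 14.0 kcal/mol at B3LYP-D3(BJ)/def2-SVP, 24.7 kcal/mol at B3LYP/def2-SVP and 14.8 kcal/mol at PBE0-D3(BJ)/def2-TZVP.

One question remains. What separates the two ends of the step, the two starting molecules and the ring? I begin again with the geometry's own level, where the calculation arrives at a reaction energy that comes to -32.0 kcal/mol in electronic energy between the separate, relaxed molecules of the two sides at B3LYP-D3(BJ)/def2-SVP in the gas phase. I note down a reaction energy that comes to -22.6 kcal/mol in electronic energy between the separate, relaxed molecules of the two sides at B3LYP/def2-SVP//B3LYP-D3(BJ)/def2-SVP in the gas phase. The third level brings a reaction energy that comes to -36.1 kcal/mol in electronic energy between the separate, relaxed molecules of the two sides at PBE0-D3(BJ)/def2-TZVP//B3LYP-D3(BJ)/def2-SVP in the gas phase.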